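`O=[C:1]1[CH:2]=[C:5](c2ccncc2)[C@@H:9]1F>>O=[C:1]=[CH:2]/[C:5](c1ccncc1)=[CH:9]\F`

`CC(=O)O[C:5]1=[CH:2][C:1](=O)[C@@H:9]1F>>CC(=O)O/[C:5]([CH:2]=[C:1]=O)=[CH:9]/F`

Taken from left to right as drawn, the one reaction is an electrocyclic ring opening of a cyclobutenone to a vinylketene and so is the other.

The 4-pyridyl member and the acetoxy member share one reacting frame of four carbons, and the labels C1, C2, C5 and C9 run through both in the same way. On the left-hand side these four atoms form a four-membered ring, with a carbonyl oxygen on C1, a double bond between C2 and C5, and a fluorine on C9. On the right-hand side they form an open chain, whose one end is the ketene unit at C1 and whose other end is the fluorine-bearing C9. The C1-C9 bond breaks. The C1-C2 bond rises to a double bond, the C5-C9 bond rises to a double bond, and the C2-C5 bond drops to a single bond. The one group that is changed stands on C5 on each side. In the 4-pyridyl member it is a pyridine ring, joined through the ring carbon opposite its nitrogen; in the acetoxy member it is an acetate unit, joined through its single-bonded oxygen. C5 is therefore itself an atom whose bonds change, and it is directly bonded to C9, an end of the bond that breaks.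

Reaction energies are ranked with their signs, the more negative being the lower, and not ranked at 1.0 kcal/mol or less apart; the same structures, those optimised at B3LYP-D3(BJ)/def2-SVP, are used at both levels; the four reaction energies are electronic energies, computed for the gas phase; for both members the reaction energy is taken between the reactant and the product, each at its lowest located minimum, right-hand side less left-hand side.

Taken at B3LYP/def2-SVP, the reaction energy is -2.6 kcal/mol in the 4-pyridyl member's case and -1.3 kcal/mol in the acetoxy member's; the difference comes to 1.3 kcal/mol, and the lower value belongs to the 4-pyridyl member.

At B3LYP-D3(BJ)/def2-SVP, -3.7 kcal/mol is computed as the reaction energy of the 4-pyridyl member, -1.7 kcal/mol as that of the acetoxy member, so that the 4-pyridyl member lies 2.0 kcal/mol lower.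

The difference, the acetoxy member's reaction energy less the 4-pyridyl member's, is what a formal exchange would cost or give: the acetoxy member's reaction forwards together with the 4-pyridyl member's backwards.

From B3LYP/def2-SVP to B3LYP-D3(BJ)/def2-SVP, -1.1 kcal/mol is the shift of the 4-pyridyl member's reaction energy and -0.4 kcal/mol that of the acetoxy member's: the difference goes from +1.3 kcal/mol to +2.0 kcal/mol, a change of 0.7 kcal/mol.

For 350 pairs from 307 reactions of the class, by size, reaction energies shift by 0.6 kcal/mol in the median and differences change by 0.4 kcal/mol; eight in ten differences change by no more than 0.8 kcal/mol; a lower member can be named at B3LYP/def2-SVP in 253 pairs: at B3LYP-D3(BJ)/def2-SVP the same member is lower in 238, the other in none, and the call is too close in 15; that count includes this pair.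

On a further pair from this class, carry the difference at B3LYP/def2-SVP over unchanged; eight times out of ten the difference at B3LYP-D3(BJ)/def2-SVP lies within 0.8 kcal/mol of that; in 238 of the 253 ranked pairs the lower member stays the same; single reaction energies are shifted more, but less than twice as much: 0.6 kcal/mol against 0.4 kcal/mol in the median; agreement between the two settings is counted; the accuracy of either level is a separate matter.

In this pair the difference changes by 0.7 kcal/mol, within the rule's 0.8 kcal/mol; the ranking is the same both times: the 4-pyridyl member lies lower at B3LYP/def2-SVP and at B3LYP-D3(BJ)/def2-SVP.

How often such an estimate holds was counted on some computed cases of the class; for further cases it may hold less often.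

The reaction energies are better taken from ωB97M-V/def2-TZVP, which on the same geometries gives -1.3 kcal/mol for the 4-pyridyl member and +3.1 kcal/mol for the acetoxy member. In electronic energy the step for the acetoxy member is therefore uphill, not downhill.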